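How high is the barrier for this step, and how long are the two changing bonds at the saddle point?

Let us begin with what the forecaster could see, and what not. It saw the structures, the bonds that change and what was asked, and it saw no number of the calculation. The step stood in front of it like this: `c12c([nH]nc2C[N:8]2C[C@H](O)[C@H](C2)CO)c(O)ncn1.c1cc([CH2:7][Br:9])ccc1F>>OC[C@H]1C[N@+:8](Cc2n[nH]c3c(O)ncnc23)([CH2:7]c2ccc(F)cc2)C[C@@H]1O.[Br-:9]`.

The change drawn is an SN2 attack on an alkyl halide by a tertiary amine.

Read the drawing with me. The substrate carries a five-membered ring with one nitrogen in it. That nitrogen is N8, and it has three carbon neighbours. In the fluorobenzyl bromide, C7 stands between the fluorinated benzene ring and Br9. Between the two sides of the drawing, N8-C7 forms and C7-Br9 breaks. On the right, N8 carries a positive charge and Br9 is a bromide anion.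

Now take the forecast, one thought at a time. The forecaster reasoned that N8 should attack C7 from the side opposite Br9. The forecaster reasoned that separating charge between two neutral molecules should cost energy. The forecaster expected the benzylic position at C7 and the bromide leaving group to ease the attack. The forecaster thought the hydroxyl groups and the ring nitrogen-hydrogen group could stabilise the departing bromide. The forecaster concluded that these features should bring the barrier down. The forecaster expected C7-Br9 to be stretched at the saddle point, and N8-C7 should be longer there than in the product.

With that forecast on the table, we can turn to the calculation.

The neural network potential OrbMol v2 supplied both energies and geometries.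

The measure is gas-phase electronic energy, from the complex of the two partners, unless said otherwise.

Your first question was the height, and the two partners face a barrier that comes to 29.5 kcal/mol. The blind forecast of 17.0 kcal/mol for the barrier turned out 12.5 kcal/mol too low. The path was traced from a single starting conformer.

Next, the bonds themselves. Bond orders (Wiberg) and charges come from GFN2-xTB. The saddle point carries a bond order of 0.36 for N8-C7 in the transition state, set against a bond order of 0.43 for C7-Br9. Its three reacting atoms stand with N8-C7-Br9 at 162° in the transition structure.

Your second question was the lengths, so take the breaking bond. The fluorobenzyl bromide shows C7-Br9 of length 1.97 Å at the reactant end. Next comes a C7-Br9 distance of 2.61 Å in the transition state. The forecast of 2.50 Å for C7-Br9 proved 0.11 Å too short.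

Now the new bond. The product cation has N8-C7 of length 1.53 Å at the path's end. Beside that stands an N8-C7 distance of 1.98 Å at the transition state. The forecast of 2.08 Å for N8-C7 proved 0.10 Å too long. The potential approximates ωB97M-V with def2-TZVPD.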